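The diazo compound `COC(=O)[C:3](C)=[N+:9]=[N-:8]` bears two groups on its carbon C3, a methyl group and a methyl ester group, and C3 is doubly bonded to N9, which is doubly bonded in turn to the terminal nitrogen N8. N9 carries the formal positive charge and N8 the formal negative charge. The partner `c1coc([C:4]#[CH:5])n1` is a terminal alkyne: C4 bears an oxazole ring through the ring carbon lying between oxygen and nitrogen, and C5 bears a hydrogen atom. The three atoms C3, N9 and N8 must add across C4 and C5, and a five-membered ring closes. There are two ways to do this. On the path called substituted carbon at nitrogen, drawn as `COC(=O)[C:3](C)=[N+:9]=[N-:8].c1coc([C:4]#[CH:5])n1>>COC(=O)[C@@:3]1(C)[N:9]=[N:8][C:4](c2ncco2)=[CH:5]1`, C3-C5 and N8-C4 form, and the oxazole ring ends up on the ring carbon bonded to N8. On the path called substituted carbon at carbon, drawn as `COC(=O)[C:3](C)=[N+:9]=[N-:8].c1coc([C:4]#[CH:5])n1>>COC(=O)[C@@:3]1(C)[N:9]=[N:8][CH:5]=[C:4]1c1ncco1`, C3-C4 and N8-C5 form, and the oxazole ring ends up on the ring carbon bonded to C3. In both products C3 keeps its methyl and ester groups and carries four single bonds, C3-N9 drops to a single bond, and the triple bond between C4 and C5 is drawn double.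

The forecaster reasoned that C3 would be the nucleophilic end of the dipole and N8 its electrophilic end. It thought that the oxazolyl ring would polarise the alkyne and leave C5 as the more electron-poor carbon. The forecaster argued that the matched pairing should then be C3 with C5 and N8 with C4. The forecaster judged that the two groups on C3 would meet the bare C5 more easily than the ring-bearing C4. The forecaster expected that the substituted carbon at nitrogen path would have the clearly lower barrier. Energies are given in electronic energy at ωB97M-V/def2-TZVP//B3LYP-D3(BJ)/def2-SVP in the gas phase and a barrier is counted from the separated molecules, unless something else is named. Regarding the regiochemistry, the blind forecast that the substituted carbon at nitrogen path would have the lower barrier does not hold: the barrier in electronic energy above the separated molecules at ωB97M-V/def2-TZVP//B3LYP-D3(BJ)/def2-SVP in the gas phase on the substituted carbon at carbon path, 14.9 kcal/mol, and that on the substituted carbon at nitrogen path, 15.2 kcal/mol, are about the same. Between the two paths, the barrier in electronic energy above the separated molecules at ωB97M-V/def2-TZVP//B3LYP-D3(BJ)/def2-SVP in the gas phase of the substituted carbon at nitrogen path and that of the substituted carbon at carbon path lie 0.3 kcal/mol apart, which counts as about the same. The substituted carbon at carbon path and the substituted carbon at nitrogen path lie too close to name a winner.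

At each transition state the reacting atoms form a ring of five atoms, and the carbonyl group on C3 is s-trans, with its oxygen on the side of its bond to C3 away from the double bond C3-N9. To follow the forming bonds, by bond order is meant the Wiberg bond order in the IAO basis, at B3LYP-D3(BJ)/def2-SVP. Beginning with the substituted carbon at nitrogen path, C3-C5 stands at 33% of its change in bond order at the transition state of the substituted carbon at nitrogen path, and N8-C4 stands at 22% of its change in bond order. The two forming bonds have made 27% of their change in bond order on average, with a synchronicity of 0.80 at the transition state of the substituted carbon at nitrogen path. Turning to the substituted carbon at carbon path, C3-C4 stands at 26% of its change in bond order at the transition state of the substituted carbon at carbon path, and N8-C5 stands at 31% of its change in bond order. The two forming bonds have made 29% of their change in bond order on average, with a synchronicity of 0.91 at the transition state of the substituted carbon at carbon path. Set against each other, the mean share of their change in bond order that the two forming bonds have made at the transition state of the substituted carbon at carbon path, 29%, and that at the transition state of the substituted carbon at nitrogen path, 27%, are about the same. The transition state is early in both paths. On the measure of synchronicity, the synchronicity at the transition state of the substituted carbon at nitrogen path, 0.80, is smaller than that at the transition state of the substituted carbon at carbon path, 0.91.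

The products are `COC(=O)[C@]1(C)C=C(c2ncco2)N=N1` on the substituted carbon at nitrogen path and `COC(=O)[C@@]1(C)N=NC=C1c1ncco1` on the substituted carbon at carbon path. Between these two products, the reaction energy in electronic energy between the separate, relaxed molecules of the two sides at ωB97M-V/def2-TZVP//B3LYP-D3(BJ)/def2-SVP in the gas phase on the substituted carbon at nitrogen path, -51.6 kcal/mol, is higher than that on the substituted carbon at carbon path, -54.8 kcal/mol. The two saddle points also have energies from the method that produced their geometries. There, the barrier in electronic energy above the separated molecules at B3LYP-D3(BJ)/def2-SVP in the gas phase on the substituted carbon at carbon path, 10.5 kcal/mol, is lower than that on the substituted carbon at nitrogen path, 12.0 kcal/mol.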